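What does "the barrier" mean for the step `N#Cc1ccc([N:9]=[N+:3]=[N-:4])cc1.[CH2:5]=[CH2:2]>>N#Cc1ccc([N:9]2[N:3]=[N:4][CH2:2][CH2:5]2)cc1`?

The azide group sits on a benzene ring, bonded through N9, and the cyano group stands para to it on that ring. N3 is the central azide nitrogen and carries the formal positive charge; N4 is the terminal nitrogen and carries the formal negative charge. C5 and C2 of the alkene are plain methylene ends, each bearing only hydrogen. The step drawn here, read from left to right, is a 1,3-dipolar cycloaddition of an azide to an alkene. As drawn, two bonds form, N9-C5 and N4-C2, and these close a five-membered ring of N9, N3, N4, C2 and C5. C5-C2 drops to a single bond, and N9-N3 drops to a single bond as well. The new ring stays attached to the benzene ring through N9.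

How high does the saddle point stand above the separated molecules? How far does that number move with the kind of energy? And how far does it move with the level of theory and the medium?

One convention comes first: unless something else is named, an energy here is an electronic energy at ωB97M-V/def2-TZVP on geometries from B3LYP-D3(BJ)/def2-SVP in the gas phase, and a barrier is counted from the separated molecules. In bare electronic energy, the step has an 18.7 kcal/mol barrier in electronic energy above the separated molecules at ωB97M-V/def2-TZVP//B3LYP-D3(BJ)/def2-SVP in the gas phase.

Zero-point energy is the vibrational energy that a molecule retains in its lowest vibrational state. With that term included, the step has a 20.3 kcal/mol barrier in electronic energy with zero-point energy above the separated molecules at ωB97M-V/def2-TZVP//B3LYP-D3(BJ)/def2-SVP in the gas phase. Next comes enthalpy, with a 19.4 kcal/mol barrier in enthalpy above the separated molecules at ωB97M-V/def2-TZVP//B3LYP-D3(BJ)/def2-SVP in the gas phase. Free energy places the step at a 30.1 kcal/mol barrier in free energy (harmonic, 1 atm) above the separated molecules at ωB97M-V/def2-TZVP//B3LYP-D3(BJ)/def2-SVP in the gas phase. The treatment of the low modes gives another number, a 31.1 kcal/mol barrier in free energy (low modes after Grimme, 1 atm) above the separated molecules at ωB97M-V/def2-TZVP//B3LYP-D3(BJ)/def2-SVP in the gas phase. The standard state is the final choice, and the two free energies on that footing are a 28.2 kcal/mol barrier in free energy (harmonic, 1 M) above the separated molecules at ωB97M-V/def2-TZVP//B3LYP-D3(BJ)/def2-SVP in the gas phase and a 29.2 kcal/mol barrier in free energy (low modes after Grimme, 1 M) above the separated molecules at ωB97M-V/def2-TZVP//B3LYP-D3(BJ)/def2-SVP in the gas phase.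

Now the kind of energy stays fixed, and the method changes. Keeping the structures of the saddle point and of the minima on both sides as B3LYP-D3(BJ)/def2-SVP gave them, the barrier in electronic energy above the separated molecules in the gas phase is 12.2 kcal/mol at B3LYP-D3(BJ)/def2-SVP, 15.5 kcal/mol at B3LYP-D3(BJ)/def2-TZVP, 18.0 kcal/mol at M06-2X/6-311+G(d,p), 17.5 kcal/mol at ωB97X-D/6-311+G(d,p) and 18.7 kcal/mol at ωB97M-V/def2-TZVP. Set against the geometry's own level, in electronic energy in the gas phase, the change from B3LYP-D3(BJ)/def2-SVP to B3LYP-D3(BJ)/def2-TZVP//B3LYP-D3(BJ)/def2-SVP raises the barrier, counted from the separated molecules, by 3.3 kcal/mol. Likewise, in electronic energy in the gas phase, the change from B3LYP-D3(BJ)/def2-SVP to M06-2X/6-311+G(d,p)//B3LYP-D3(BJ)/def2-SVP raises the barrier, counted from the separated molecules, by 5.8 kcal/mol. In the same comparison, in electronic energy in the gas phase, the change from B3LYP-D3(BJ)/def2-SVP to ωB97X-D/6-311+G(d,p)//B3LYP-D3(BJ)/def2-SVP raises the barrier, counted from the separated molecules, by 5.3 kcal/mol.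

Four treatments of the surrounding medium remain. In the first, going from the gas phase to a conductor-like polarizable continuum model of acetonitrile at B3LYP-D3(BJ)/def2-SVP, in electronic energy, moves the barrier, counted from the separated molecules, by 0.7 kcal/mol, which counts as about the same. In the second, going from the gas phase to the SMD (solvation model based on density) continuum model of acetonitrile at B3LYP-D3(BJ)/def2-SVP, in electronic energy, lowers the barrier, counted from the separated molecules, by 1.1 kcal/mol. In the third, going from the gas phase to a conductor-like polarizable continuum model of toluene at B3LYP-D3(BJ)/def2-SVP, in electronic energy, moves the barrier, counted from the separated molecules, by 0.4 kcal/mol, which counts as about the same. In the fourth, going from the gas phase to the SMD (solvation model based on density) continuum model of toluene at B3LYP-D3(BJ)/def2-SVP, in electronic energy, lowers the barrier, counted from the separated molecules, by 1.4 kcal/mol.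

The step leads to the ring `N#Cc1ccc(N2CCN=N2)cc1`. The ring closure shows a reaction energy of -26.5 kcal/mol in electronic energy between the minima at the two ends of the path at B3LYP-D3(BJ)/def2-SVP in the gas phase. The step has a reaction energy of -29.4 kcal/mol in electronic energy between the minima at the two ends of the path at ωB97M-V/def2-TZVP//B3LYP-D3(BJ)/def2-SVP in the gas phase.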